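`C[C:5]#[N+:4][C-:6](c1ccc(C(F)(F)F)cc1)[CH:2]=[CH2:9]>>C[C:5]1=[N:4][C:6](c2ccc(C(F)(F)F)cc2)=[CH:2][CH2:9]1`

`CO[C-:6]([CH:2]=[CH2:9])[N+:4]#[C:5]C>>CO[C:6]1=[CH:2][CH2:9][C:5](C)=[N:4]1`

The two reactions shown share their class: either one, taken from left to right as drawn, is a 1,5-electrocyclisation of a C-vinyl nitrile ylide.

The single change between the two structures is the group on C6. In the 4-(trifluoromethyl)phenyl member it is an aryl ring, bonded to C6 through a ring carbon and carrying a trifluoromethyl group at the para position. In the methoxy member it is a methoxy group, bonded to C6 through its oxygen. Left-hand side, both members: an open chain, with the methyl-bearing C5 triple-bonded to N4, N4 bonded to C6, and C6 bearing the vinyl unit C2-C9. Formal charges there: plus on N4, minus on C6. Right-hand side, both members: a neutral five-membered ring. Its atoms, in order, are C5, N4, C6, C2 and C9, and the new bond that closes it is C5-C9. No bond is lost outright. C2-C9 drops to a single bond, and C6-C2 rises to a double bond. C5-N4 is drawn triple on the left-hand side and double on the right-hand side. The formal charges on N4 and C6 are gone. On both sides the changed group stands directly on C6, one end of C6-C2, so it sits on an atom whose bonds change. The trifluoromethyl group of the aryl ring lies further off, across that ring from C6.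

Reaction energies are ranked with their signs, the more negative being the lower, and not ranked at 1.0 kcal/mol or less apart; structures are not part of the comparison: reactants and products are those of B3LYP-D3(BJ)/def2-SVP, and so are the harmonic frequencies; the four reaction energies are computed at B3LYP-D3(BJ)/def2-SVP for the gas phase; a reaction energy is, for both members, the difference between the reactant and the product, each at its lowest located minimum, left-hand side subtracted from right-hand side; free energy is meant at 298.15 K, with each molecule as an ideal gas at 1 atm.

The reaction energies in electronic energy are -42.7 kcal/mol (the 4-(trifluoromethyl)phenyl member) and -45.8 kcal/mol (the methoxy member); the difference comes to 3.1 kcal/mol, and the lower value belongs to the methoxy member.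

Taken in free energy, the reaction energy is -38.9 kcal/mol in the 4-(trifluoromethyl)phenyl member's case and -41.8 kcal/mol in the methoxy member's; the methoxy member's reaction energy is the lower of the two, by 2.9 kcal/mol.

The difference, the methoxy member's reaction energy less the 4-(trifluoromethyl)phenyl member's, is itself a reaction energy: that of a formal exchange, the methoxy member's reaction run forwards and the 4-(trifluoromethyl)phenyl member's run backwards.

The step from electronic energy to free energy changes the reaction energy of the 4-(trifluoromethyl)phenyl member by +3.8 kcal/mol and that of the methoxy member by +4.0 kcal/mol; the difference between the two changes by 0.2 kcal/mol, from -3.1 kcal/mol to -2.9 kcal/mol.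

From 98 reactions of this class 112 pairs were formed and counted: by size, reaction energies shift by 3.9 kcal/mol in the median and differences change by 0.6 kcal/mol; eight in ten differences change by no more than 1.1 kcal/mol; for the 81 pairs that can be ranked in electronic energy, the ranking in free energy is the same in 78, reversed in none and too close to call in 3; this pair is part of that count.

For one more pair from the class, the difference in electronic energy serves as the estimate in free energy, to within 1.1 kcal/mol eight times out of ten; the ranking is kept in 78 of 81 ranked pairs; one reaction energy alone shifts by 3.9 kcal/mol in the median, at least double the 0.6 kcal/mol of a difference; the accuracy of the harmonic treatment is not what these counts test.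

Carried over unchanged, this pair's difference would be off by 0.2 kcal/mol, within the 1.1 kcal/mol allowed; in electronic energy as in free energy, the lower reaction energy belongs to the methoxy member.

How often such an estimate holds was counted on some computed cases of the class; for further cases it may hold less often.

With the geometries unchanged, a better level, ωB97M-V/def2-TZVP, gives electronic reaction energies of -52.1 kcal/mol for the 4-(trifluoromethyl)phenyl member and -54.4 kcal/mol for the methoxy member.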